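Draw the two reactions and look at what sits on the reacting carbons. The bromo member is `Br/[CH:7]=[CH:8]/[CH:9]=[CH2:5].O=C1C=CC(=O)[CH:4]=[C:6]1Br>>O=C1C=CC(=O)[C@@H:4]2[CH2:5][CH:9]=[CH:8][C@@H:7](Br)[C@:6]12Br`, and the methyl member is `C/[CH:7]=[CH:8]/[CH:9]=[CH2:5].O=C1C=CC(=O)[CH:4]=[C:6]1Br>>C[C@@H:7]1[CH:8]=[CH:9][CH2:5][C@H:4]2C(=O)C=CC(=O)[C@@:6]12Br`. The dienophile is the same in both, `O=C1C=CC(=O)[C:6](Br)=[CH:4]1`: C6 of its reacting double bond carries a bromine, and C4 next to it carries a hydrogen. The diene has a bare methylene end, C5, and a substituted end, C7. Two bonds form, C5-C4 and C7-C6. As drawn, C9-C8 rises to a double bond, while C5-C9, C8-C7 and C4-C6 each drop to a single bond. The one thing that differs is the group on C7: a bromine in `C=C/C=C/Br`, a methyl group in `C=C/C=C/C`. That group stands on an atom that gains a bond, and the atom it bonds to, C6, already holds a bromine.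

The forecaster reasoned that the dienophile is poor in electrons and that donation from the diene drives the reaction. A methyl group on C7 was thought to donate and to enrich the diene. The forecaster thought a bromine on C7 would be a net acceptor, with its inductive pull outweighing its weak lone-pair donation. The two bromines on C7 and C6 should repel each other across the forming bond, and a methyl group would cause less of this. Both effects should point the same way. The forecaster concluded that the methyl member would have the lower barrier and guessed a size for the gap.

Unless the sentence names something else, read every energy as electronic energy at ωB97M-V/def2-TZVP on geometries from B3LYP-D3(BJ)/def2-SVP in the gas phase and every barrier as measured from the separated molecules. Each member's transition state is the exo one; the endo paths are not compared here. The blind forecast that the methyl member would have the lower barrier holds: the barrier in electronic energy above the separated molecules at ωB97M-V/def2-TZVP//B3LYP-D3(BJ)/def2-SVP in the gas phase for the bromo member, 17.1 kcal/mol, is higher than that for the methyl member, 14.5 kcal/mol. On the size of the gap, the blind forecast of 2.5 kcal/mol for the gap by which the methyl member would lie below the other, both barriers taken in electronic energy above the separated molecules at ωB97M-V/def2-TZVP//B3LYP-D3(BJ)/def2-SVP in the gas phase, came out 0.1 kcal/mol too small, which counts as a hit.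

With the bromine on C7 in place of the methyl group, the barrier in electronic energy above the separated molecules at ωB97M-V/def2-TZVP//B3LYP-D3(BJ)/def2-SVP in the gas phase of the bromo member lies 2.6 kcal/mol above that of the methyl member. Beside that stands a second pair of barriers: the barrier in electronic energy above the separated molecules at B3LYP-D3(BJ)/def2-SVP in the gas phase for the methyl member, 6.7 kcal/mol, is lower than that for the bromo member, 9.7 kcal/mol.

Now to the two transition states. The bond to ask about next is C7-C6, the one that closes on the atom with the varied group. By bond order is meant the Wiberg bond order in the IAO basis, by charge the IAO charge, at B3LYP-D3(BJ)/def2-SVP. Here C7-C6 at the transition state of the bromo member, 2.60 Å, is shorter than that bond at the transition state of the methyl member, 2.69 Å. The other new bond is C5-C4, and the charges around it come in at this point: the two members are about the same in the C5-C4 distance, the charge on C5, the charge on C4 and the charge on C6, all at the transition state. Within each member, C7-C6 at the transition state of the bromo member, 2.60 Å, is longer than C5-C4, 1.99 Å, and C7-C6 at the transition state of the methyl member, 2.69 Å, is longer than C5-C4, 1.98 Å. Read as progress, at the transition state of the bromo member, C5-C4 is further along than C7-C6, and C5-C4 is further along than C7-C6 at the transition state of the methyl member. Along the path, the transition state is early in both members.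

The atom that holds the varied group remains to be read. The charge on C7 at the transition state of the methyl member, -0.06 e, is more positive than that at the transition state of the bromo member, -0.19 e.

On the product side, the reaction energy in electronic energy between the separate, relaxed molecules of the two sides at ωB97M-V/def2-TZVP//B3LYP-D3(BJ)/def2-SVP in the gas phase for the bromo member, -44.7 kcal/mol, is lower than that for the methyl member, -43.2 kcal/mol.

Which way does the barrier go with the C7-C6 distance at the transition state?

In this pair the lower barrier in electronic energy above the separated molecules at ωB97M-V/def2-TZVP//B3LYP-D3(BJ)/def2-SVP in the gas phase goes with the longer C7-C6 distance at the transition state.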